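In `C[Si](C)(C)C[CH2:8][C:3][N:6](C)C>>C[Si](C)(C)C/[CH:8]=[CH:3]/[N:6](C)C` the bond to be made is H8-C3 and the bond to be broken is H8-C8. The step drawn here, read from left to right, is a 1,2-shift of hydrogen in a singlet carbene. The reactant is a neutral, open-chain molecule, and its carbene carbon is C3. As drawn, C3 has two neighbours, N6 and C8, and carries no hydrogen. N6 is the nitrogen of a dimethylamino group: besides C3 it bears two methyl groups. C8 is a saturated carbon with four neighbours: C3, H8, a second hydrogen that carries no label, and a methylene carbon. That methylene carbon bears a trimethylsilyl group, whose silicon is bonded to neither C3 nor C8. The chain of heavy atoms runs from N6 through C3, C8 and the methylene carbon to silicon. Reactant and product are isomers, and the order of these chain atoms is the same in both. The atom that changes its place is H8, which leaves C8 and ends on the neighbouring C3. In the product, C8-C3 rises to a double bond. C3 now bears the former H8 and N6, and C8 bears the unnamed hydrogen and the methylene carbon. The dimethylamino group and the trimethylsilylmethyl group are drawn trans across the new double bond. The bond N6-C3 is drawn as a single bond in both structures. On geometries from B3LYP-D3(BJ)/def2-SVP throughout: electronic energies in the gas phase, with barriers from the reactant at its lowest located minimum. At B3LYP-D3(BJ)/def2-SVP this step's barrier is 28.2 kcal/mol, at B3LYP-D3(BJ)/def2-TZVP 30.2 kcal/mol: a move by +2.0 kcal/mol. In its class, 117 steps computed alike, the same change comes to +1.0 kcal/mol in the median and to between +0.3 kcal/mol and +1.8 kcal/mol in eight of ten: this step lies over the upper end of that span. For a next step of this class computed alike: add the class's median to the barrier at B3LYP-D3(BJ)/def2-SVP and allow for 0.8 kcal/mol: in eight of ten or more of these steps the sum lay that near the barrier at B3LYP-D3(BJ)/def2-TZVP. On this step itself 28.2 kcal/mol with the median added gives 29.2 kcal/mol, 1.0 kcal/mol from the 30.2 kcal/mol at B3LYP-D3(BJ)/def2-TZVP: outside that allowance; without the median added the miss is 2.0 kcal/mol; this step is itself among the 117 steps counted.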